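Start with what the drawing shows. The labelled reaction of the methyl member is `C/[N+:1]([CH2-:3])=[CH:7]\C.C/[CH:9]=[CH:8]\OC(F)(F)F>>C[N:1]1[CH2:3][C@@H:8](OC(F)(F)F)[C@@H:9](C)[C@H:7]1C`: the dipole `[CH2-:3]/[N+:1](C)=[CH:7]/C` meets the alkene `C/[CH:9]=[CH:8]\OC(F)(F)F`. In the acetyl member the dipole is `[CH2-:3]/[N+:1](C)=[CH:7]/C(C)=O`, and the alkene is the same. N1 is the middle atom of the dipole and bears a methyl group. C3, at one end, is a methylene end. C7, at the other end, bears one hydrogen and the varied group, methyl or acetyl. On the alkene, C8 bears the trifluoromethoxy group and C9 bears a methyl group. C7-C9 and C3-C8 form and close a five-membered ring that holds N1. The one change sits directly on C7, an atom that gains a bond.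

What should that change do to the barrier? The forecaster reasoned that the filled orbital of the dipole reaches toward the empty orbital of the alkene. It judged that this alkene's empty orbital was not low. A methyl group on C7 should push electron density into the dipole and raise the filled orbital. An acetyl group on C7 should draw the negative charge into its carbonyl and lower that orbital. The forecaster concluded that the methyl member would have the lower barrier, and it guessed a size for the gap.

Unless the sentence names something else, read every energy as electronic energy at ωB97M-V/def2-TZVP on geometries from B3LYP-D3(BJ)/def2-SVP in the gas phase and every barrier as measured from the separated molecules. The blind forecast that the methyl member would have the lower barrier holds: the barrier in electronic energy above the separated molecules at ωB97M-V/def2-TZVP//B3LYP-D3(BJ)/def2-SVP in the gas phase for the methyl member, -1.8 kcal/mol, is lower than that for the acetyl member, 6.1 kcal/mol. As for the size, the blind forecast of 4.0 kcal/mol for the gap by which the methyl member would lie below the other, both barriers taken in electronic energy above the separated molecules at ωB97M-V/def2-TZVP//B3LYP-D3(BJ)/def2-SVP in the gas phase, came out 3.9 kcal/mol too small.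

How far apart do the members stand? Set side by side, the barrier in electronic energy above the separated molecules at ωB97M-V/def2-TZVP//B3LYP-D3(BJ)/def2-SVP in the gas phase of the methyl member lies 7.9 kcal/mol below that of the acetyl member. Counted on the method of the geometries, the barrier in electronic energy above the separated molecules at B3LYP-D3(BJ)/def2-SVP in the gas phase for the acetyl member, 2.3 kcal/mol, is higher than that for the methyl member, -4.8 kcal/mol.

What do the two transition states look like? The methyl member passes an endo one, and the acetyl member an endo one with its carbonyl s-cis. Charges are IAO charges and bond orders are Wiberg bond orders in the IAO basis, at B3LYP-D3(BJ)/def2-SVP. The transition state is early in both members. The group on C7 turns attention to C7-C9, and C3-C8 is the bond at the other end of the dipole. For the methyl member, C3-C8 and C7-C9 are about equally far along at the transition state of the methyl member. Across the pair, the synchronicity at the transition state of the methyl member, 0.97, is larger than that at the transition state of the acetyl member, 0.84. For the progress of the two bonds, the mean share of their change in bond order that the two forming bonds have made at the transition state of the acetyl member, 30%, is larger than that at the transition state of the methyl member, 21%.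

Where does the step end? In the calculation, the reaction energy in electronic energy between the separate, relaxed molecules of the two sides at ωB97M-V/def2-TZVP//B3LYP-D3(BJ)/def2-SVP in the gas phase for the acetyl member, -61.3 kcal/mol, is higher than that for the methyl member, -77.2 kcal/mol.

And the reacting carbons? C7 carries the varied group and comes next. The charge on C7 at the transition state of the methyl member, -0.14 e, is more positive than that at the transition state of the acetyl member, -0.18 e. On the alkene, the charge on C8 at the transition state of the acetyl member, 0.00 e, and that at the transition state of the methyl member, -0.01 e, are about the same. The methylene end of the dipole remains. The charge on C3 at the transition state of the acetyl member, -0.19 e, is more positive than that at the transition state of the methyl member, -0.30 e.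

Which of these charges goes with the barrier in this pair?

In this pair the lower barrier in electronic energy above the separated molecules at ωB97M-V/def2-TZVP//B3LYP-D3(BJ)/def2-SVP in the gas phase goes with the more negative charge on C3 at the transition state.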